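`CS(=O)(=O)[N:5]=[S@@:9](c1ccccc1)[CH2:4][CH:2]=[CH2:1]`

Look first at what sits on the reacting atoms. Sulfur S9 carries a phenyl ring and the allyl chain, bound through C4, and it is double-bonded to N5. N5 carries a methanesulfonyl group. The chain ends in the alkene carbon C1. Here is the step as drawn: `CS(=O)(=O)[N:5]=[S@@:9](c1ccccc1)[CH2:4][CH:2]=[CH2:1]>>CS(=O)(=O)[N:5]([CH2:1][CH:2]=[CH2:4])[S:9]c1ccccc1`. As drawn, from left to right, this step is a [2,3] rearrangement of an allyl sulfilimine to an N-allyl sulfenamide. What must change? C1-N5 forms and C4-S9 breaks. C1-C2 and N5-S9 drop to single bonds and C2-C4 rises to a double bond.

How high should the climb be? The forecaster reasoned that the sulfonyl group would spread the negative charge on N5 and make that nitrogen a weaker nucleophile. The barrier should then be pushed up somewhat. And how much energy should the step release? The forecaster judged that a strong carbon-nitrogen bond and an ordinary sulfur-nitrogen single bond would pay for the weak allylic carbon-sulfur bond and the dative sulfur-nitrogen double bond. The forecaster expected the sulfonyl group to temper that gain by stabilizing the anionic nitrogen of the reactant.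

Now turn to the calculation. Here the level is ωB97M-V/def2-TZVP//B3LYP-D3(BJ)/def2-SVP in the gas phase, energies are told in electronic energy and a barrier is measured from the reactant at its lowest located minimum, save where something else is named. The calculation gives a barrier that comes to 16.6 kcal/mol above the reactant at its lowest located minimum, in electronic energy at ωB97M-V/def2-TZVP//B3LYP-D3(BJ)/def2-SVP in the gas phase. As for the height of the climb, the blind forecast of 21.0 kcal/mol for the barrier in electronic energy above the reactant at its lowest located minimum at ωB97M-V/def2-TZVP//B3LYP-D3(BJ)/def2-SVP in the gas phase came out 4.4 kcal/mol too high.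

What happens when you leave the bare electronic energy? Include the zero-point energy and you reach a barrier that comes to 15.8 kcal/mol above the reactant at its lowest located minimum, in electronic energy with zero-point energy at ωB97M-V/def2-TZVP//B3LYP-D3(BJ)/def2-SVP in the gas phase. Pass to enthalpy and you find a barrier that comes to 15.5 kcal/mol above the reactant at its lowest located minimum, in enthalpy at ωB97M-V/def2-TZVP//B3LYP-D3(BJ)/def2-SVP in the gas phase. The free energy of activation is the difference in Gibbs free energy between the saddle point and the reactant, the quantity that enters the rate of the step. Its harmonic form shows a barrier that comes to 16.4 kcal/mol above the reactant at its lowest located minimum, in free energy (harmonic, 1 atm) at ωB97M-V/def2-TZVP//B3LYP-D3(BJ)/def2-SVP in the gas phase. With the low modes after Grimme you have a barrier that comes to 16.2 kcal/mol above the reactant at its lowest located minimum, in free energy (low modes after Grimme, 1 atm) at ωB97M-V/def2-TZVP//B3LYP-D3(BJ)/def2-SVP in the gas phase. What about the standard state? Change it and the harmonic form shows a barrier that comes to 16.4 kcal/mol above the reactant at its lowest located minimum, in free energy (harmonic, 1 M) at ωB97M-V/def2-TZVP//B3LYP-D3(BJ)/def2-SVP in the gas phase. The Grimme form shows a barrier that comes to 16.2 kcal/mol above the reactant at its lowest located minimum, in free energy (low modes after Grimme, 1 M) at ωB97M-V/def2-TZVP//B3LYP-D3(BJ)/def2-SVP in the gas phase.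

From where have you been counting? Every value so far starts from the reactant's lowest minimum. The path itself starts from a zero of its own, and there you find a barrier that comes to 15.7 kcal/mol above the minimum at the reactant end of the path, in electronic energy at ωB97M-V/def2-TZVP//B3LYP-D3(BJ)/def2-SVP in the gas phase.

Where does the step lead? The path ends with a reaction energy of -18.9 kcal/mol between the minima at the two ends of the path, in electronic energy at ωB97M-V/def2-TZVP//B3LYP-D3(BJ)/def2-SVP in the gas phase. The geometry method has a reaction energy of -27.9 kcal/mol between the minima at the two ends of the path, in electronic energy at B3LYP-D3(BJ)/def2-SVP in the gas phase. The step shows a reaction energy of -19.4 kcal/mol between the reactant and the product, each at its lowest located minimum, in electronic energy at ωB97M-V/def2-TZVP//B3LYP-D3(BJ)/def2-SVP in the gas phase. The blind forecast of -16.0 kcal/mol for the reaction energy in electronic energy between the reactant and the product, each at its lowest located minimum at ωB97M-V/def2-TZVP//B3LYP-D3(BJ)/def2-SVP in the gas phase came out 3.4 kcal/mol too high.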